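The forecaster had the drawn structures, the bonds that change, the level and the medium in front of it. It had no energy and no bond length from the calculation. The reaction as drawn is `Cc1noc(=O)c2cc[c:1](NC(=O)[C@@](O)(C[C@H]3CCCc4c(N)cccc43)C(F)(F)F)[cH:9][c:6]12.[CH3:7]>>Cc1noc(=O)c2[c:6]1[C@@H:9]([CH3:7])[C:1](NC(=O)[C@@](O)(C[C@H]1CCCc3c(N)cccc31)C(F)(F)F)C=C2`.

As drawn, the step is an attack of a small carbon radical on a carbon of a six-membered aromatic ring.

Reading the drawing, the methyl radical carbon C7 bonds to C9, the ring CH between C1 and the ring-fusion carbon C6. C1 carries the amide nitrogen. One bond forms, C9-C7, and none breaks. C1-C9 becomes a single bond, and so does C9-C6. In the product C9 carries a hydrogen and the new methyl group.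

The forecaster reasoned that the cost would come mainly from giving up part of the ring's aromatic stabilisation and from pyramidalising C9. It thought early bonding to a very reactive radical would offset part of that cost. It reasoned that this substrate should do somewhat better than an unactivated benzene ring. The forecaster expected the unpaired electron of the adduct to spread onto C1, C6 and the carbon para to C9. At C1 the lone pair of the amide nitrogen should stabilise it. At C6 it should be conjugated with the carbon-nitrogen double bond of the fused ring, and at the para carbon the forecaster mistakenly took it to be conjugated with the carbonyl group, which in fact sits on the ring-fusion carbon meta to C9. The fused ring should also have less aromatic character to lose than benzene. Both effects should lower the barrier and make the transition state slightly earlier. The forecaster judged that the two substituted carbons beside C9 and the nearby methyl group would add only a small cost for so small a radical. It assumed that polarisation would matter little for a nearly neutral methyl radical. The forecaster concluded with one figure for the barrier and one for the C9-C7 distance at the transition state.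

Now to the calculation. Gas-phase electronic energy is meant, counted from the separated molecules. The origin of both energies and geometries is OrbMol v2 (a neural network potential).

The addition has a 4.8 kcal/mol barrier. The blind forecast of 6.5 kcal/mol for the barrier ended up 1.7 kcal/mol too high. The step as a whole comes with a reaction energy of -22.2 kcal/mol between the separate, relaxed molecules of the two sides. One initial conformer underlies the barrier.

Turning to the ring around the attacked carbon, the computation finds C1-C9 at 1.39 Å at the reactant end and C9-C6 measuring 1.39 Å at the path's reactant end. Then come C1-C9 measuring 1.41 Å at the saddle and C9-C6 measuring 1.41 Å at the saddle. The ring pair closes with C1-C9 measuring 1.50 Å in the path's last minimum and C9-C6 measuring 1.50 Å at the path's product end.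

The new bond remains, with C9-C7 measuring 1.55 Å at the product end. Beside that value stands C9-C7 measuring 2.24 Å at the saddle point. The guess of 2.30 Å for C9-C7 came out 0.06 Å too long. The potential imitates ωB97M-V in def2-TZVPD. A fit to DFT on like steps raised the energy of the separated reactants by four tenths of a kcal/mol.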